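The first thought on seeing the structures concerns the silicon atom, which stands on nitrogen at the left of `C[N:5]([C:9](c1ccccc1Cl)=[O:6])[SiH:8](C)C>>C/[N:5]=[C:9](\c1ccccc1Cl)[O:6][SiH:8](C)C` and on oxygen at the right. As drawn, from left to right, this step is a 1,3-shift of a silyl group from nitrogen to oxygen. On the left, N5 carries a methyl group, the carbonyl carbon C9 and the silyl group, while C9 also carries the ortho-chlorophenyl ring and the doubly bonded oxygen O6. Si8 bears two methyl groups and one hydrogen on both sides of the arrow. On the right, O6 carries Si8, and N5 keeps its methyl group and is doubly bonded to C9. Reading across the arrow, Si8-O6 forms and Si8-N5 breaks. N5-C9 rises to a double bond, and C9-O6 drops to a single bond.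

From these structures one would expect silicon to travel between nitrogen and oxygen through a cyclic transition state. The forecaster pictured silicon there as roughly trigonal bipyramidal. The forecaster mistakenly pictured N5 and O6 in the two apical sites, with the two methyl groups and the hydrogen in the equatorial plane, although N5 and O6 are both bonded to C9 and so can only take neighbouring sites on silicon. The forecaster reasoned that silicon readily expanded its coordination sphere, so that both the breaking and the forming bond should be only moderately stretched at the saddle point. The forecaster expected Si8-N5 to be slightly shorter than Si8-O6 there. The forecaster argued that a silicon-oxygen bond was stronger than a silicon-nitrogen bond, and it concluded that the transition state should be approximately central. The forecaster reasoned that the methyl group on N5 was small and would not impede the approach of silicon to oxygen. The forecaster argued that the ortho chlorine would twist the ring out of the plane of the carbonyl group and would make the oxygen somewhat more available as a donor. The forecaster reasoned that a hydrogen on silicon in place of a third methyl group would ease the barrier. The forecaster concluded with a single estimate for the barrier of the shift.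

The optimised transition state has a single imaginary frequency of 185i cm-1. Si8-O6 makes up 60% of the stretching of the two forming and breaking bonds in the imaginary mode, and Si8-N5 makes up 40% of the stretching of the two forming and breaking bonds in the imaginary mode. The reactant has Si8-N5 measuring 1.81 Å at the reactant end of the path. The saddle point then shows Si8-N5 measuring 2.02 Å at the transition state. The forecast of 2.02 Å for Si8-N5 was exactly right, which counts as a hit. On the oxygen side, the same structure has Si8-O6 measuring 1.99 Å. The forecast of 2.08 Å for Si8-O6 was 0.09 Å too long, which counts as a hit. The product has Si8-O6 measuring 1.72 Å at the product end of the path.

Lengths are one measure of the saddle point, and bond orders and charges are another. Here charges are IAO charges and bond orders are Wiberg bond orders in the IAO basis, at B3LYP-D3(BJ)/def2-SVP. The optimised structure carries Si8-O6 with a bond order of 0.41 at the transition state and Si8-N5 with a bond order of 0.46. Around C9 it carries N5-C9 with a bond order of 1.52 and C9-O6 with a bond order of 1.31. The silicon atom appears as Si8 with a charge of 1.05 e at the reactant end of the path and Si8 with a charge of 1.08 e at the transition state. The nitrogen atom appears as N5 with a charge of -0.42 e at the reactant end of the path and N5 with a charge of -0.35 e at the transition state. The oxygen atom appears as O6 with a charge of -0.48 e at the reactant end of the path and O6 with a charge of -0.52 e at the transition state.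

The next question is how far the step has come at the saddle point. Si8-O6 stands at 55% of its change in bond order, and Si8-N5 stands at 42% of its change in bond order. On average the two forming and breaking bonds stand at 49% of their change in bond order. The blind forecast that the transition state would be central holds: the transition state is central. Along the path the bonds change in one stage.

That leaves the energies. Energies are given in electronic energy at PBE0-D3(BJ)/def2-SVP//B3LYP-D3(BJ)/def2-SVP in the gas phase, unless something else is named, and a barrier is counted from the reactant at its lowest located minimum. For the step as a whole, the calculation has a reaction energy in electronic energy between the separate, relaxed molecules of the two sides at PBE0-D3(BJ)/def2-SVP//B3LYP-D3(BJ)/def2-SVP in the gas phase that comes to 5.1 kcal/mol. The climb to the saddle point comes out as a 14.6 kcal/mol barrier in electronic energy above the reactant at its lowest located minimum at PBE0-D3(BJ)/def2-SVP//B3LYP-D3(BJ)/def2-SVP in the gas phase. The blind forecast of 20.0 kcal/mol for the barrier in electronic energy above the reactant at its lowest located minimum at PBE0-D3(BJ)/def2-SVP//B3LYP-D3(BJ)/def2-SVP in the gas phase was 5.4 kcal/mol too high.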